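What does this step do to its two molecules, and how far does its barrier depend on the kind of calculation used?

Begin with the groups that sit at the reacting atoms, as drawn: `[H]/[N:5]=[CH:1]\C=C.[OH:7][CH2:6][CH3:2]>>[O:7]=[CH2:6].C=C[CH:1]([NH2:5])[CH3:2]`. What is called its class here: steps of two public data sets, computed anew, whose bonds form, break and change in order between the same elements and in the same pattern as this one's.

The left-hand side holds two molecules. The one with N5 is an imine: C1 and N5 are joined by a double bond. Besides C1, N5 carries one hydrogen. C1 carries one hydrogen and a vinyl group, whose carbon-carbon double bond is attached directly to the imine carbon. That vinyl group bears no label and stands unchanged on both sides of the arrow. The other molecule is ethanol. Its oxygen, O7, carries the hydrogen H7 and is bonded to the methylene carbon C6, which carries two hydrogens. C6 is bonded to the methyl carbon C2, which carries three hydrogens. Neither molecule has a ring or a formal charge.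

Now the changes. Within ethanol, two bonds break: C6-C2 and O7-H7. Two new bonds form between the molecules: C2-C1 and H7-N5. C6-O7 rises to a double bond, and C1-N5 drops to a single bond. At the saddle point the reacting atoms C1, C2, C6, O7, H7 and N5 form a ring of six atoms.

On the right stand two molecules. One is formaldehyde, made from C6 and O7 with the two hydrogens of C6. The other is an amine: C1 now bears the methyl group of C2 and an amino group on N5, whose new hydrogen is H7.

Electronic energies in the gas phase, barriers from the separated molecules; both levels on geometries from B3LYP-D3(BJ)/def2-SVP. The barrier of this step: 61.3 kcal/mol at B3LYP/def2-SVP; 55.2 kcal/mol at B3LYP-D3(BJ)/def2-SVP; the move, -6.1 kcal/mol. For that change the class's median is -6.7 kcal/mol over 130 steps computed alike; eight of ten lie between -8.1 kcal/mol and -5.5 kcal/mol; this step lies inside that span. In eight of ten or more of these steps the class's median, added to the barrier at B3LYP/def2-SVP, gave the barrier at B3LYP-D3(BJ)/def2-SVP to within 1.4 kcal/mol: on a next step of the class computed alike allow for that much. This step's own sum, 54.6 kcal/mol, misses its barrier at B3LYP-D3(BJ)/def2-SVP by 0.6 kcal/mol: within the allowance; with nothing added the two barriers lie 6.1 kcal/mol apart; this step is one of the 130 steps counted.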